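Bonds to sort out in `[CH-:8]=[NH2+:4].C=C=C(C)[CH3:5]>>C=C=C(C)[CH2:5][CH2:8][NH2:4]`: C8-H5 and C5-C8 have to be made, C5-H5 has to be broken, and C8-N4 drops to a single bond. What is called its class here: steps of two public data sets, computed anew, whose bonds form, break and change in order between the same elements and in the same pattern as this one's.

One molecule, `[CH-:8]=[NH2+:4]`, is tiny: a carbon and a nitrogen joined by a double bond, with formal charges on both. C8 carries one hydrogen and the negative charge, and N4 carries two hydrogens and the positive charge. Its net charge is zero. As drawn, C8 has two neighbours, its hydrogen and N4.

The other molecule, `C=C=C(C)[CH3:5]`, is an allene: three carbons in a row joined by two double bonds, with a methylene at one end and two methyl groups on the far end. C5 is the carbon of one of these methyl groups, and H5 is one of its three hydrogens. The second methyl group and the three allene carbons carry no labels, and none of their bonds changes as drawn.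

So C8 goes into the C5-H5 bond: H5 ends up on C8, and C5 ends up bonded to C8, all in the same step. At the saddle point, C5, C8 and H5 form a three-membered ring, and C8-N4 lies outside it.

The product, `C=C=C(C)[CH2:5][CH2:8][NH2:4]`, is a neutral primary amine with its allene intact. New in it are C5-C8 and C8-H5. C8 now bears two hydrogens, C5 and N4; C5 is a methylene between the allene and C8; and N4 bears two hydrogens and no charge.

On geometries from B3LYP-D3(BJ)/def2-SVP throughout: electronic energies in the gas phase, with barriers from the separated molecules. The barrier of this step: 19.2 kcal/mol at M06-2X/def2-TZVP; 21.2 kcal/mol at ωB97M-V/def2-TZVP; the move, +2.0 kcal/mol. Eight of ten of the 48 steps of its class computed alike show a move between +0.1 kcal/mol and +1.9 kcal/mol, with a median of +1.0 kcal/mol: this step lies over the upper end of that span. For a next step of this class computed alike: add the class's median to the barrier at M06-2X/def2-TZVP and allow for 0.9 kcal/mol: in eight of ten or more of these steps the sum lay that near the barrier at ωB97M-V/def2-TZVP. For this step the sum did not come within the allowance: 20.2 kcal/mol, 1.0 kcal/mol from its barrier at ωB97M-V/def2-TZVP; without the median added the miss is 2.0 kcal/mol; this step is one of the 48 steps counted.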